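The 4-cyanophenyl member: `N#Cc1ccc(C[N+:8]([B-:6](F)(F)[CH2:4][CH:2]=[CH2:9])=[CH2:1])cc1>>N#Cc1ccc(C[N:8]([B:6](F)F)[CH2:1][CH2:9][CH:2]=[CH2:4])cc1`

The 2-furyl member: `F[B-:6](F)([CH2:4][CH:2]=[CH2:9])[N+:8](Cc1ccco1)=[CH2:1]>>F[B:6](F)[N:8](Cc1ccco1)[CH2:1][CH2:9][CH:2]=[CH2:4]`

As drawn, from left to right, either reaction is a transfer of the allyl group from boron to the imine carbon within the adduct of an allylborane with an imine, over a ring of six, giving an aminoborane.

The reacting core is the same in the 4-cyanophenyl member and the 2-furyl member. An allyl group made of C4, C2 and C9 stands on B6 through C4, and B6 also carries two fluorine atoms. B6, with a formal negative charge, is bonded to N8, which has a formal positive charge and a double bond to the methylene carbon C1. The six atoms C1, N8, B6, C4, C2 and C9 make up the reacting ring. The new bond C9-C1 forms, and C4-B6 breaks. C9-C2 drops to a single bond, and C2-C4 rises to a double bond. N8-C1 drops to a single bond.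

The third substituent on N8 is a methylene carbon bearing a ring, and this ring is the one group that is changed. In the 4-cyanophenyl member it is a benzene ring with a cyano group on the carbon opposite the point of attachment. In the 2-furyl member it is a furan ring, attached through a carbon adjacent to its oxygen. One methylene carbon lies between this ring and N8, and no bond forms or breaks at either of them.

Each product is neutral. Its N8 carries B6 with the two fluorine atoms, the methylene carbon with its ring, and a chain running C1, C9, C2, C4 that ends in a terminal double bond.

For either member a barrier is the height above the reactant at its lowest located minimum; one set of geometries, from B3LYP-D3(BJ)/def2-SVP, serves both levels; the kind of energy and the medium stay the same throughout: electronic energy, in the gas phase; gaps of 1.0 kcal/mol or less are left uncalled.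

The barriers at B3LYP-D3(BJ)/def2-SVP are 4.7 kcal/mol for the 4-cyanophenyl member and 5.0 kcal/mol for the 2-furyl member: the two lie 0.3 kcal/mol apart, too close to call.

The 4-cyanophenyl member comes to a barrier of 7.4 kcal/mol at ωB97M-V/def2-TZVP, the 2-furyl member to one of 8.6 kcal/mol; between the two lies a gap of 1.2 kcal/mol, the 4-cyanophenyl member being the lower.

Going from B3LYP-D3(BJ)/def2-SVP to ωB97M-V/def2-TZVP, the barrier of the 4-cyanophenyl member moves by +2.7 kcal/mol, that of the 2-furyl member by +3.6 kcal/mol; the 2-furyl member's barrier less the 4-cyanophenyl member's makes a gap of +0.3 kcal/mol before the change and of +1.2 kcal/mol after, a move of 0.9 kcal/mol.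

Over 101 counted pairs, made of 97 reactions of this class, the same change of level moves a barrier by 4.1 kcal/mol in the median and a pair's gap by 0.4 kcal/mol, sizes without sign; eight of ten gaps move by 0.7 kcal/mol or less; the order that is called at B3LYP-D3(BJ)/def2-SVP, in 71 pairs, stands at ωB97M-V/def2-TZVP in 70, is turned round in none and is too close to call in 1; the count takes in this pair too.

Where a further pair of the class comes in, the estimate of the gap at ωB97M-V/def2-TZVP is the gap at B3LYP-D3(BJ)/def2-SVP, to within 0.7 kcal/mol in eight cases of ten; against a gap's 0.4 kcal/mol, a barrier's own median move is 4.1 kcal/mol: twice as much or more; these numbers are on the change of level alone, not on how true either level is.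

For this pair the gap's move is 0.9 kcal/mol: beyond the 0.7 kcal/mol that covers eight cases of ten; and an order that cannot be called at B3LYP-D3(BJ)/def2-SVP is called at ωB97M-V/def2-TZVP: the lower barrier is the 4-cyanophenyl member's.

How often such an estimate holds was counted on some computed cases of the class; for further cases it may hold less often.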